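`COC(OC)[C:4]1=[CH:1][S:8][C@H:6]1C>>COC(OC)/[C:4]([CH:1]=[S:8])=[CH:6]\C`

`COc1ccc([C:4]2=[CH:1][S:8][C@@H:6]2C)cc1>>COc1ccc(/[C:4]([CH:1]=[S:8])=[CH:6]\C)cc1`

One class holds both reactions shown: taken from left to right as drawn, either one is a four-electron ring opening of a 2H-thiete.

The single change between the two structures is the group on C4: the dimethoxymethyl member carries there a carbon bearing one hydrogen and two methoxy groups, and the 4-methoxyphenyl member a benzene ring bound through one ring carbon, with a methoxy group in the para position. On the left-hand side of each reaction stands a four-membered ring of three carbons and one sulfur, with one carbon-carbon double bond. In this ring C4 is double-bonded to C1, S8 is bound to C1 and C6, and C6, which bears a methyl group, is bound to C4. On the right-hand side stands an open-chain molecule with two double bonds, and the ring is gone. S8-C6 breaks. S8-C1 rises to a double bond, C4-C6 rises to a double bond, and C1-C4 drops to a single bond. The changed group therefore sits directly on an atom whose bonds change, on both sides: on the left C4 is a ring atom of the C1-C4 double bond, and on the right C4 is the branching atom between C1 and C6.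

The four numbers rest on the structures optimised at B3LYP-D3(BJ)/def2-SVP, on which the harmonic frequencies are computed at the same level; one definition serves both members: right-hand side less left-hand side, taken between the reactant and the product, each at its lowest located minimum; lower means further towards the negative; at 1.0 kcal/mol or less apart, two reaction energies are too close to call; the level B3LYP-D3(BJ)/def2-SVP and the gas phase are common to the four reaction energies; in the zero-point-corrected energy each molecule's electronic energy is raised by the zero-point energy of its harmonic vibrations. In electronic energy the reaction energy of the dimethoxymethyl member is -7.7 kcal/mol and that of the 4-methoxyphenyl member -4.3 kcal/mol; the difference comes to 3.4 kcal/mol, and the lower value belongs to the dimethoxymethyl member. In the zero-point-corrected energy the dimethoxymethyl member shows a reaction energy of -8.1 kcal/mol, the 4-methoxyphenyl member one of -4.8 kcal/mol; the two differ by 3.3 kcal/mol, with the dimethoxymethyl member the lower. The 4-methoxyphenyl member's reaction energy less the dimethoxymethyl member's equals the energy of an exchange on paper, in which the 4-methoxyphenyl member's reaction runs forwards and the dimethoxymethyl member's backwards. The dimethoxymethyl member's reaction energy shifts by -0.4 kcal/mol between electronic energy and the zero-point-corrected energy; the 4-methoxyphenyl member's shifts by -0.5 kcal/mol: the difference goes from +3.4 kcal/mol to +3.3 kcal/mol, a change of 0.1 kcal/mol. For 87 counted pairs from 82 reactions of the class, a pair's difference changes by a median of 0.1 kcal/mol, against 0.1 kcal/mol for a reaction energy alone, both as sizes; in eight pairs out of ten the change is 0.3 kcal/mol or less; ranking is possible in electronic energy for 64 pairs: in the zero-point-corrected energy the ranking comes out the same in 64, opposite in none, too close to call in none; this pair was itself counted for the class. On a further pair from this class, estimate the difference in the zero-point-corrected energy by the one in electronic energy; eight times out of ten the two lie within 0.3 kcal/mol; the ranking is kept in 64 of 64 ranked pairs; here the difference is no steadier than a single reaction energy, whose median shift is 0.1 kcal/mol against 0.1 kcal/mol; agreement between the two settings is counted; the accuracy of the harmonic treatment is a separate matter. The rule, applied to this pair, misses by 0.1 kcal/mol, within the 0.3 kcal/mol allowed; and the dimethoxymethyl member keeps the lower reaction energy from electronic energy to the zero-point-corrected energy.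

How often such an estimate holds was counted on some computed cases of the class; for further cases it may hold less often.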